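Notes to self: one saddle point, several barriers. Start from the drawing: `C1CC1[N+:7](=[CH2:6])[O-:3].c1coc([C:2]#[CH:5])c1>>c1coc([C:2]2=[CH:5][CH2:6][N:7](C3CC3)[O:3]2)c1`. On the left, N7 carries the cyclopropyl group and the formal plus charge, O3 holds the formal minus charge, and C6 is the methylene end. On the right, C2 of the triple bond carries the furan ring, while C5 is the terminal carbon with its hydrogen. C6-C5 and O3-C2 are the new bonds, and a five-membered ring closes through O3, N7, C6, C5 and C2.

The step drawn here, read from left to right, is a 1,3-dipolar cycloaddition of a nitrone to an alkyne.

From these structures the forecaster judged the furyl alkyne a moderately good partner, with the furan ring conjugating but not strongly activating. The forecaster thought the cyclopropyl group on N7 should disturb the dipole little. The forecaster reasoned that the conjugation of the furyl alkyne would be partly lost at the saddle point, which should push the barrier upward. The forecaster expected a strongly exothermic step. The forecaster reasoned that trading the triple bond and the dipole for two single bonds and a ring double bond would release much energy, and it thought the furan conjugation in the product should help.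

For the energies, here the level is ωB97M-V/def2-TZVP//B3LYP-D3(BJ)/def2-SVP in the gas phase, energies are told in electronic energy and a barrier is measured from the separated molecules, save where something else is named. The calculation gives a 13.4 kcal/mol barrier above the separated molecules, in electronic energy at ωB97M-V/def2-TZVP//B3LYP-D3(BJ)/def2-SVP in the gas phase. On the height of the climb, the blind forecast of 18.0 kcal/mol for the barrier in electronic energy above the separated molecules at ωB97M-V/def2-TZVP//B3LYP-D3(BJ)/def2-SVP in the gas phase came out 4.6 kcal/mol too high.

Now the kinds of energy, one at a time. Next comes a 14.3 kcal/mol barrier above the separated molecules, in electronic energy with zero-point energy at ωB97M-V/def2-TZVP//B3LYP-D3(BJ)/def2-SVP in the gas phase. The enthalpy of activation is the heat taken up at constant pressure in going from the separated molecules to the saddle point. That kind brings a 14.0 kcal/mol barrier above the separated molecules, in enthalpy at ωB97M-V/def2-TZVP//B3LYP-D3(BJ)/def2-SVP in the gas phase. The harmonic free energy yields a 26.4 kcal/mol barrier above the separated molecules, in free energy (harmonic, 1 atm) at ωB97M-V/def2-TZVP//B3LYP-D3(BJ)/def2-SVP in the gas phase. Switching the low-mode treatment yields a 27.4 kcal/mol barrier above the separated molecules, in free energy (low modes after Grimme, 1 atm) at ωB97M-V/def2-TZVP//B3LYP-D3(BJ)/def2-SVP in the gas phase. The standard state comes in last, with a 24.5 kcal/mol barrier above the separated molecules, in free energy (harmonic, 1 M) at ωB97M-V/def2-TZVP//B3LYP-D3(BJ)/def2-SVP in the gas phase and a 25.5 kcal/mol barrier above the separated molecules, in free energy (low modes after Grimme, 1 M) at ωB97M-V/def2-TZVP//B3LYP-D3(BJ)/def2-SVP in the gas phase.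

Then the same geometries under other levels. On the geometries optimised at B3LYP-D3(BJ)/def2-SVP, the saddle point's and those of the minima on both sides, the barrier in electronic energy above the separated molecules in the gas phase comes to 6.6 kcal/mol at B3LYP-D3(BJ)/def2-SVP, 11.1 kcal/mol at B3LYP-D3(BJ)/def2-TZVP, 14.5 kcal/mol at M06-2X/def2-TZVP, 10.0 kcal/mol at ωB97X-D/def2-SVP and 13.4 kcal/mol at ωB97M-V/def2-TZVP. Each also gets its gap to the geometry's own level. With B3LYP-D3(BJ)/def2-SVP as the reference, B3LYP-D3(BJ)/def2-TZVP//B3LYP-D3(BJ)/def2-SVP gives a barrier, counted from the separated molecules, that is 4.5 kcal/mol higher, in electronic energy in the gas phase. Likewise, with B3LYP-D3(BJ)/def2-SVP as the reference, ωB97X-D/def2-SVP//B3LYP-D3(BJ)/def2-SVP gives a barrier, counted from the separated molecules, that is 3.4 kcal/mol higher, in electronic energy in the gas phase. Third, with B3LYP-D3(BJ)/def2-SVP as the reference, M06-2X/def2-TZVP//B3LYP-D3(BJ)/def2-SVP gives a barrier, counted from the separated molecules, that is 7.9 kcal/mol higher, in electronic energy in the gas phase.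

Solvent models come last. The barrier, counted from the separated molecules, rises by 1.9 kcal/mol on the way from the gas phase into a conductor-like polarizable continuum model of acetonitrile, at B3LYP-D3(BJ)/def2-SVP, in electronic energy. With the second model, the barrier, counted from the separated molecules, rises by 1.2 kcal/mol on the way from the gas phase into the SMD (solvation model based on density) continuum model of acetonitrile, at B3LYP-D3(BJ)/def2-SVP, in electronic energy. For the other medium, the barrier, counted from the separated molecules, rises by 1.1 kcal/mol on the way from the gas phase into a conductor-like polarizable continuum model of toluene, at B3LYP-D3(BJ)/def2-SVP, in electronic energy. Its second model repeats the entry: the barrier, counted from the separated molecules, rises by 1.1 kcal/mol on the way from the gas phase into the SMD (solvation model based on density) continuum model of toluene, at B3LYP-D3(BJ)/def2-SVP, in electronic energy.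

Now where the step leads. The path ends with a reaction energy that comes to -44.7 kcal/mol between the minima at the two ends of the path, in electronic energy at ωB97M-V/def2-TZVP//B3LYP-D3(BJ)/def2-SVP in the gas phase. The optimisation level shows a reaction energy that comes to -41.2 kcal/mol between the minima at the two ends of the path, in electronic energy at B3LYP-D3(BJ)/def2-SVP in the gas phase. The separated molecules give a reaction energy that comes to -53.4 kcal/mol between the separate, relaxed molecules of the two sides, in electronic energy at ωB97M-V/def2-TZVP//B3LYP-D3(BJ)/def2-SVP in the gas phase. The blind forecast of -37.0 kcal/mol for the reaction energy in electronic energy between the separate, relaxed molecules of the two sides at ωB97M-V/def2-TZVP//B3LYP-D3(BJ)/def2-SVP in the gas phase came out 16.4 kcal/mol too high.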